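`CO[c:3]1o[cH:7][cH:5][cH:8]1.CO/[CH:4]=[CH:6]/C#N`

Two bonds have to be made: C3-C4 forms and C7-C6 forms. Nothing breaks outright. I write the partners down. The furan is `CO[c:3]1o[cH:7][cH:5][cH:8]1`, with a methoxy group on C3. The alkene is `CO/[CH:4]=[CH:6]/C#N`, with a methoxy group on C4 and a cyano group on C6. The product is `CO[C@:3]12O[C@H:7]([CH:5]=[CH:8]1)[C@H:6](C#N)[C@H:4]2OC`.

Now the bonds inside the partners. C3-C8 drops to a single bond. C5-C7 drops to a single bond. C4-C6 drops to a single bond. C8-C5 rises to a double bond. I check the pairing of the ends. C3 bears a methoxy group and meets C4, which bears the other one. C7 meets C6, the carbon with the cyano group. In the product the ring oxygen bridges C3 and C7.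

At the saddle point the reacting atoms form a ring of six atoms, and the approach is endo. The geometries of the saddle point and of the minima on both sides were optimised at B3LYP-D3(BJ)/def2-SVP. All further levels are single points on those geometries.

What do I want to know? How high is the barrier at the level of the geometries? What does each further level give for it? What does each give for the reaction energy?

I fix the convention before any number: energies are given in electronic energy at B3LYP-D3(BJ)/def2-SVP in the gas phase, unless something else is named, and a barrier is counted from the separated molecules.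

The barriers come next, and I take them as one series: with the saddle point and the minima on both sides kept as optimised at B3LYP-D3(BJ)/def2-SVP, the barrier in electronic energy above the separated molecules in the gas phase comes to 24.1 kcal/mol at B3LYP-D3(BJ)/def2-SVP, 34.1 kcal/mol at B3LYP/def2-SVP, 23.0 kcal/mol at B3LYP-D3(BJ)/6-31G(d), 28.6 kcal/mol at B3LYP-D3(BJ)/def2-TZVP, 24.8 kcal/mol at M06-2X/6-311+G(d,p) and 25.7 kcal/mol at ωB97X-D/def2-SVP.

Now the reaction energies, in the same order of levels. The level of the geometries gives a reaction energy in electronic energy between the separate, relaxed molecules of the two sides at B3LYP-D3(BJ)/def2-SVP in the gas phase that comes to -4.1 kcal/mol. Next I note a reaction energy in electronic energy between the separate, relaxed molecules of the two sides at B3LYP/def2-SVP//B3LYP-D3(BJ)/def2-SVP in the gas phase that comes to 4.5 kcal/mol. Then the two further basis sets. One yields a reaction energy in electronic energy between the separate, relaxed molecules of the two sides at B3LYP-D3(BJ)/6-31G(d)//B3LYP-D3(BJ)/def2-SVP in the gas phase that comes to -6.6 kcal/mol. The other yields a reaction energy in electronic energy between the separate, relaxed molecules of the two sides at B3LYP-D3(BJ)/def2-TZVP//B3LYP-D3(BJ)/def2-SVP in the gas phase that comes to 0.3 kcal/mol. Two levels remain. The calculation finds a reaction energy in electronic energy between the separate, relaxed molecules of the two sides at M06-2X/6-311+G(d,p)//B3LYP-D3(BJ)/def2-SVP in the gas phase that comes to -9.4 kcal/mol. The series closes with a reaction energy in electronic energy between the separate, relaxed molecules of the two sides at ωB97X-D/def2-SVP//B3LYP-D3(BJ)/def2-SVP in the gas phase that comes to -9.5 kcal/mol.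

Now the shifts of the barrier against the level of the geometries. I keep the order. Going from B3LYP-D3(BJ)/def2-SVP to B3LYP/def2-SVP//B3LYP-D3(BJ)/def2-SVP, in electronic energy in the gas phase, raises the barrier, counted from the separated molecules, by 10.0 kcal/mol. Going from B3LYP-D3(BJ)/def2-SVP to B3LYP-D3(BJ)/6-31G(d)//B3LYP-D3(BJ)/def2-SVP, in electronic energy in the gas phase, lowers the barrier, counted from the separated molecules, by 1.1 kcal/mol. Going from B3LYP-D3(BJ)/def2-SVP to B3LYP-D3(BJ)/def2-TZVP//B3LYP-D3(BJ)/def2-SVP, in electronic energy in the gas phase, raises the barrier, counted from the separated molecules, by 4.5 kcal/mol. Going from B3LYP-D3(BJ)/def2-SVP to M06-2X/6-311+G(d,p)//B3LYP-D3(BJ)/def2-SVP, in electronic energy in the gas phase, moves the barrier, counted from the separated molecules, by 0.7 kcal/mol, which counts as about the same. Going from B3LYP-D3(BJ)/def2-SVP to ωB97X-D/def2-SVP//B3LYP-D3(BJ)/def2-SVP, in electronic energy in the gas phase, raises the barrier, counted from the separated molecules, by 1.6 kcal/mol.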